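The groups around the reacting atoms can be read straight off `Clc1ccccc1-c1ccc([C:10]2=[CH:7][C:2](=[O:6])[C:5](=[O:9])[O:4]2)cc1>>Clc1ccccc1-c1ccc([C:10]([CH:7]=[C:2]=[O:6])=[O:4])cc1.[C-:5]#[O+:9]`. The molecule on the left holds a five-membered ring. Its atoms run O4, C5, C2, C7, C10 and back to O4. C5 and C2 are neighbouring carbonyl carbons, holding O9 and O6. O4 joins C5 to C10, and C10 carries a phenyl ring that bears a chlorophenyl ring. C7 carries one hydrogen and is double-bonded to C10.

The step drawn here, read from left to right, is a loss of carbon monoxide from a furan-2,3-dione to an alpha-oxoketene.

O4-C5 breaks and C5-C2 breaks, so C5 leaves the ring with O9 as carbon monoxide. In what remains, O4-C10 rises to a double bond, C7-C10 drops to a single bond and C2-C7 rises to a double bond.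

How hard should that be? The forecaster reasoned that the neighbouring carbonyl groups made the ring ready to open. It expected the aryl ring to stabilise the open product by conjugation with the new ketone. The forecaster thought the triple bond of the leaving carbon monoxide would be only partly formed at the saddle point, and it judged the barrier from that. For the overall balance, the forecaster reasoned that two broken sigma bonds would be paid back by the triple bond of carbon monoxide and the extra pi bonding of the ketene and the aryl ketone. It expected the two sides to come out close to even, on the uphill side.

Now for the numbers: the level is ωB97M-V/def2-TZVP//B3LYP-D3(BJ)/def2-SVP in the gas phase and the energies are given in electronic energy, unless something else is named; a barrier is counted from the reactant at its lowest located minimum. The climb to the saddle point is a barrier in electronic energy above the reactant at its lowest located minimum at ωB97M-V/def2-TZVP//B3LYP-D3(BJ)/def2-SVP in the gas phase that comes to 28.4 kcal/mol. The blind forecast of 32.0 kcal/mol for the barrier in electronic energy above the reactant at its lowest located minimum at ωB97M-V/def2-TZVP//B3LYP-D3(BJ)/def2-SVP in the gas phase lies 3.6 kcal/mol over the calculated value.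

Other levels can be tried on the same structures. With the saddle point and the minima on both sides kept as optimised at B3LYP-D3(BJ)/def2-SVP, the barrier in electronic energy above the reactant at its lowest located minimum in the gas phase comes to 28.8 kcal/mol at B3LYP-D3(BJ)/def2-SVP, 25.7 kcal/mol at B3LYP-D3(BJ)/def2-TZVP, 28.6 kcal/mol at M06-2X/6-311+G(d,p), 30.3 kcal/mol at ωB97X-D/def2-TZVP and 28.4 kcal/mol at ωB97M-V/def2-TZVP. Taking the levels one at a time, in electronic energy in the gas phase, the change from B3LYP-D3(BJ)/def2-SVP to B3LYP-D3(BJ)/def2-TZVP//B3LYP-D3(BJ)/def2-SVP lowers the barrier, counted from the reactant at its lowest located minimum, by 3.1 kcal/mol. Next, in electronic energy in the gas phase, the change from B3LYP-D3(BJ)/def2-SVP to M06-2X/6-311+G(d,p)//B3LYP-D3(BJ)/def2-SVP moves the barrier, counted from the reactant at its lowest located minimum, by 0.1 kcal/mol, which counts as about the same. The third comparison is this one: in electronic energy in the gas phase, the change from B3LYP-D3(BJ)/def2-SVP to ωB97X-D/def2-TZVP//B3LYP-D3(BJ)/def2-SVP raises the barrier, counted from the reactant at its lowest located minimum, by 1.5 kcal/mol.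

The solvent runs come last: two solvents, each with two continuum models. Going from the gas phase to a conductor-like polarizable continuum model of toluene at B3LYP-D3(BJ)/def2-SVP, in electronic energy, raises the barrier, counted from the reactant at its lowest located minimum, by 1.8 kcal/mol, and going from the gas phase to the SMD (solvation model based on density) continuum model of toluene at B3LYP-D3(BJ)/def2-SVP, in electronic energy, raises the barrier, counted from the reactant at its lowest located minimum, by 3.0 kcal/mol. For the other solvent, going from the gas phase to a conductor-like polarizable continuum model of acetonitrile at B3LYP-D3(BJ)/def2-SVP, in electronic energy, raises the barrier, counted from the reactant at its lowest located minimum, by 3.3 kcal/mol, and going from the gas phase to the SMD (solvation model based on density) continuum model of acetonitrile at B3LYP-D3(BJ)/def2-SVP, in electronic energy, raises the barrier, counted from the reactant at its lowest located minimum, by 4.5 kcal/mol.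

Where does the step lead? The step shows a reaction energy of 12.6 kcal/mol in electronic energy between the minima at the two ends of the path at ωB97M-V/def2-TZVP//B3LYP-D3(BJ)/def2-SVP in the gas phase. The calculation also gives a reaction energy of 19.5 kcal/mol in electronic energy between the minima at the two ends of the path at B3LYP-D3(BJ)/def2-SVP in the gas phase. The step comes with a reaction energy of 14.6 kcal/mol in electronic energy between the separate, relaxed molecules of the two sides at ωB97M-V/def2-TZVP//B3LYP-D3(BJ)/def2-SVP in the gas phase. The blind forecast of 4.0 kcal/mol for the reaction energy in electronic energy between the separate, relaxed molecules of the two sides at ωB97M-V/def2-TZVP//B3LYP-D3(BJ)/def2-SVP in the gas phase lies 10.6 kcal/mol under the calculated value.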